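`O=[S:5]1(=O)[CH2:3][C:8](Br)=[C:2](C(F)(F)F)[CH2:7]1>>O=[S:5]=O.FC(F)(F)[C:2]([C:8](Br)=[CH2:3])=[CH2:7]`

`O=[S:5]1(=O)[CH2:3][C:8](c2cc(F)cc(F)c2)=[C:2](C(F)(F)F)[CH2:7]1>>O=[S:5]=O.Fc1cc(F)cc([C:8](=[CH2:3])[C:2](C(F)(F)F)=[CH2:7])c1`

Read from left to right, both reactions drawn here are of one class: each is a cheletropic loss of sulfur dioxide from a 3-sulfolene to a diene.

The single change between the two structures is the group on C8: the bromo member carries a bromine atom there, the 3,5-difluorophenyl member a benzene ring bonded through one carbon, with fluorine atoms on the two ring positions meta to that carbon. Everything else in the two drawings is identical. Each reactant is a five-membered ring of one sulfur and four carbon atoms, with one double bond between ring carbons. Going round the ring, S5, which also bears two oxygen atoms, is bonded to the methylene carbon C3; C3 is bonded to C8, C8 is double-bonded to C2, C2 is bonded to the methylene carbon C7, and C7 is bonded to S5. C2 also bears a trifluoromethyl group.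

In both reactions C3-S5 and C7-S5 break, and the drawing has no new connection between atoms. C3-C8 rises to a double bond, C2-C7 rises to a double bond, and C8-C2 drops to a single bond. C8 itself has no bond to S5. It is directly bonded to C3, whose bond to S5 breaks, which places the varied group next to an atom of a breaking bond, and it stands at one end of both C3-C8 and C8-C2.

The products of each reaction are sulfur dioxide, made up of S5 and its two oxygen atoms, and an open-chain diene with the carbon chain C3, C8, C2, C7: C3 and C7 are its terminal methylene carbons, C8 bears the bromine atom or the 3,5-difluorophenyl group, and C2 the trifluoromethyl group.

Gaps of 1.0 kcal/mol or less are left uncalled; no structure is optimised anew in the solvent model: the geometries are the gas-phase ones; the barriers are told in electronic energy, all of them at B3LYP-D3(BJ)/def2-SVP; for either member a barrier is the height above the reactant at its lowest located minimum.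

In the gas phase the barrier is 21.0 kcal/mol for the bromo member and 19.8 kcal/mol for the 3,5-difluorophenyl member; the 3,5-difluorophenyl member's is the lower by 1.2 kcal/mol.

In a conductor-like polarizable continuum model of toluene, the bromo member has a barrier of 21.5 kcal/mol and the 3,5-difluorophenyl member one of 20.9 kcal/mol: 0.6 kcal/mol apart, and so too close to call.

Going from the gas phase to the conductor-like model of toluene, the barrier of the bromo member moves by +0.5 kcal/mol, that of the 3,5-difluorophenyl member by +1.1 kcal/mol; the gap, the 3,5-difluorophenyl member's barrier less the bromo member's, goes from -1.2 kcal/mol to -0.6 kcal/mol: a move of 0.6 kcal/mol.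

For the 397 pairs counted in this class, which 293 reactions make up, the median size of a barrier's move is 0.6 kcal/mol, that of a gap's move 0.4 kcal/mol; 0.8 kcal/mol or less holds for eight of ten gaps; where the gap is called in the gas phase, in 225 pairs, the order holds in the conductor-like model of toluene in 197, turns in none and is too close to call in 28; this pair is one of those counted.

When a further pair of the class is taken up, the gap in the conductor-like model of toluene is estimated as the gap in the gas phase, plus or minus 0.8 kcal/mol in eight cases of ten; against a gap's 0.4 kcal/mol, a barrier's own median move is 0.6 kcal/mol: more, but not twice as much; none of these numbers says how accurate the continuum model is.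

This pair's own move of the gap, 0.6 kcal/mol, lies within the 0.8 kcal/mol of eight in ten; the 3,5-difluorophenyl member has the lower barrier in the gas phase; in the conductor-like model of toluene the two are too close to call.

How often such an estimate holds was counted on some computed cases of the class; for further cases it may hold less often.

With the geometries unchanged, a better level, ωB97M-V/def2-TZVP, gives gas-phase barriers of 34.6 kcal/mol for the bromo member and 33.9 kcal/mol for the 3,5-difluorophenyl member.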